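In `C[S:7]c1cc(F)cc(F)c1.C[C:1](=[O:2])[O:3][OH:4]>>C[S@:7](c1cc(F)cc(F)c1)=[O:4].C[C:1]([OH:2])=[O:3]`, the bonds S7-O4 and H4-O2 have to form, and the bonds O4-H4 and O4-O3 have to break. The step drawn here, read from left to right, is an oxidation of a sulfide or thiophene at sulfur by a peracid. The structures show what each partner brings. S7 carries a methyl group and a benzene ring with two fluorine atoms. In the peracid, a chain runs from C1 through O3 to O4 and ends in H4, while O2 is drawn as a double-bonded oxygen on C1. Reading across the arrow, O4 leaves O3 and ends up on S7, and H4 leaves O4 and ends up on O2. The carbon skeleton of the peracid stays intact, but its carbon-oxygen bonds trade places: in the drawn product, O3-C1 gains double-bond character and C1-O2 drops to a single bond.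

How high is the saddle point that connects these structures? Can one number describe that height, and what becomes of the number when the method behind it is exchanged? Any height needs a stated convention. Here, unless something else is named, an energy here is an electronic energy at ωB97M-V/def2-TZVP on geometries from B3LYP-D3(BJ)/def2-SVP in the gas phase, and a barrier is counted from the separated molecules. The calculation assigns this step a barrier of 18.4 kcal/mol in electronic energy above the separated molecules at ωB97M-V/def2-TZVP//B3LYP-D3(BJ)/def2-SVP in the gas phase.

Other functionals and basis sets can be applied to the very same structures. Side by side, the barrier in electronic energy above the separated molecules in the gas phase, always with the saddle point and the minima on both sides as optimised at B3LYP-D3(BJ)/def2-SVP, comes to 7.6 kcal/mol at B3LYP-D3(BJ)/def2-SVP, 6.7 kcal/mol at B3LYP-D3(BJ)/6-31G(d), 19.6 kcal/mol at M06-2X/6-311+G(d,p), 15.7 kcal/mol at ωB97X-D/6-311+G(d,p) and 18.4 kcal/mol at ωB97M-V/def2-TZVP. Three comparisons come next. The first comparison keeps the functional and changes the basis set: in electronic energy in the gas phase, the change from B3LYP-D3(BJ)/def2-SVP to B3LYP-D3(BJ)/6-31G(d)//B3LYP-D3(BJ)/def2-SVP moves the barrier, counted from the separated molecules, by 0.8 kcal/mol, which counts as about the same. The second comparison changes functional and basis set alike, and in electronic energy in the gas phase, the change from B3LYP-D3(BJ)/def2-SVP to M06-2X/6-311+G(d,p)//B3LYP-D3(BJ)/def2-SVP raises the barrier, counted from the separated molecules, by 12.0 kcal/mol. The third also changes both, and in electronic energy in the gas phase, the change from B3LYP-D3(BJ)/def2-SVP to ωB97X-D/6-311+G(d,p)//B3LYP-D3(BJ)/def2-SVP raises the barrier, counted from the separated molecules, by 8.1 kcal/mol.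

Where does the step lead once the saddle point is passed? The path has a -37.1 kcal/mol reaction energy in electronic energy between the minima at the two ends of the path at B3LYP-D3(BJ)/def2-SVP in the gas phase. It also has a -47.8 kcal/mol reaction energy in electronic energy between the minima at the two ends of the path at ωB97M-V/def2-TZVP//B3LYP-D3(BJ)/def2-SVP in the gas phase.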